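For the step `C[C:6]#[N+:9][N-:2]/[C:8](C)=[N:1]/c1ccc(Cl)cc1>>C[c:6]1[n:9][n:2][c:8](C)[n:1]1-c1ccc(Cl)cc1`, how high is the barrier, and which numbers can be quoted for one and the same saddle point?

One bond has to be made, C6-N1, and no bond is drawn as broken. C6 carries a methyl group and stands in a triple bond to N9, which bears the formal plus charge. N2 bears the formal minus charge and is joined to C8, which carries the second methyl group and a double bond to N1, the nitrogen with the chlorophenyl ring. In the same step N2-C8 rises to a double bond, C8-N1 drops to a single bond, and C6-N9 gives up its triple bond. The product holds a five-membered ring and no formal charges. As drawn, from left to right, this step is a ring closure of an N-imidoyl nitrile imine to a 4H-1,2,4-triazole.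

How high does the saddle point lie above the reactant? How does that figure move from one kind of energy to the next? And from which minimum is it counted?

Energies are given in electronic energy at ωB97M-V/def2-TZVP//B3LYP-D3(BJ)/def2-SVP in the gas phase, unless something else is named, and a barrier is counted from the reactant at its lowest located minimum. The calculation finds a 4.1 kcal/mol barrier in electronic energy above the reactant at its lowest located minimum at ωB97M-V/def2-TZVP//B3LYP-D3(BJ)/def2-SVP in the gas phase.

Zero-point energy is the vibrational energy that a molecule keeps even at absolute zero. With this term included, the step has a 3.6 kcal/mol barrier in electronic energy with zero-point energy above the reactant at its lowest located minimum at ωB97M-V/def2-TZVP//B3LYP-D3(BJ)/def2-SVP in the gas phase. On the shift itself, going from electronic energy to electronic energy with zero-point energy at B3LYP-D3(BJ)/def2-SVP in the gas phase moves the barrier, counted from the reactant at its lowest located minimum, by 0.5 kcal/mol, which counts as about the same.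

Enthalpy comes next, with a 3.1 kcal/mol barrier in enthalpy above the reactant at its lowest located minimum at ωB97M-V/def2-TZVP//B3LYP-D3(BJ)/def2-SVP in the gas phase.

Free energy is the following stop, and here the saddle point stands at a 4.7 kcal/mol barrier in free energy (harmonic, 1 atm) above the reactant at its lowest located minimum at ωB97M-V/def2-TZVP//B3LYP-D3(BJ)/def2-SVP in the gas phase. For the shift, going from electronic energy to free energy (harmonic, 1 atm) at B3LYP-D3(BJ)/def2-SVP in the gas phase moves the barrier, counted from the reactant at its lowest located minimum, by 0.6 kcal/mol, which counts as about the same.

The treatment of low modes is the next choice, and it brings a 4.2 kcal/mol barrier in free energy (low modes after Grimme, 1 atm) above the reactant at its lowest located minimum at ωB97M-V/def2-TZVP//B3LYP-D3(BJ)/def2-SVP in the gas phase. Its shift reads as a clause of its own: going from electronic energy to free energy (low modes after Grimme, 1 atm) at B3LYP-D3(BJ)/def2-SVP in the gas phase moves the barrier, counted from the reactant at its lowest located minimum, by 0.1 kcal/mol, which counts as about the same.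

The standard state remains. With harmonic modes the step has a 4.7 kcal/mol barrier in free energy (harmonic, 1 M) above the reactant at its lowest located minimum at ωB97M-V/def2-TZVP//B3LYP-D3(BJ)/def2-SVP in the gas phase. With low modes after Grimme it has a 4.2 kcal/mol barrier in free energy (low modes after Grimme, 1 M) above the reactant at its lowest located minimum at ωB97M-V/def2-TZVP//B3LYP-D3(BJ)/def2-SVP in the gas phase.

Where does the count begin? The step has a single reactant, so no complex of two partners enters the question. The minimum at the reactant end of the path is a starting point of its own, and from there the step has a 4.1 kcal/mol barrier in electronic energy above the minimum at the reactant end of the path at ωB97M-V/def2-TZVP//B3LYP-D3(BJ)/def2-SVP in the gas phase.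

Where does the step lead?

The path ends with a reaction energy of -58.0 kcal/mol in electronic energy between the minima at the two ends of the path at ωB97M-V/def2-TZVP//B3LYP-D3(BJ)/def2-SVP in the gas phase.

The calculation also has a reaction energy of -50.8 kcal/mol in electronic energy between the minima at the two ends of the path at B3LYP-D3(BJ)/def2-SVP in the gas phase.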